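Let us put on the board what the forecaster could see and what it could not. It saw the two reactants, `C[C:4](=O)[C:5](N)=O` and `N[C:3]#[N:7]`, and the product `C[C:4](=O)/[N:7]=[C:3](/N)[C:5](N)=O`. It was given the list of bonds that change, and it knew which quantities were asked for. It saw no energy, no length and no bond order.

We read the drawing ourselves before anything else. In the ketoamide, C4 carries a methyl group and an oxygen, and C5 carries an amino group and an oxygen. In the other reactant, C3 carries an amino group and is triply bonded to N7. C5-C4 breaks. C5-C3 forms, and C4-N7 forms. In the product C3 and N7 are drawn with a double bond between them, so the two atoms of the cyano group stand between the two carbonyl carbons. The reacting atoms C5, C4, N7 and C3 make a ring of four atoms at the transition state.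

Now the forecast. The forecaster reasoned that four electrons going round a four-membered ring of closed-shell atoms have no favourable orbital arrangement, so it expected the barrier to be high. It thought that some features would soften this. The lone pair on N7 should be made more nucleophilic by the amino group next to the cyano carbon, and C4 should be an electrophilic ketone carbon. The forecaster judged the bond between the two carbonyl carbons to be somewhat weak, and it thought that an acyl-type group would migrate fairly well. Even so, it expected the cleavage of a carbon-carbon single bond without a catalyst to cost much energy, and that reasoning gave its estimate of the barrier. For the geometry, the forecaster expected C5-C4 to be clearly stretched beyond an ordinary single bond. It expected the new C5-C3 contact to be still long. The forecaster reasoned that the breaking and the forming distances would be of similar extent, so it guessed a central transition state.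

The RGD1 data set gives the saddle point and the energies: electronic energies at B3LYP-D3/TZVP in the gas phase, each side as the set optimised it, each molecule on its own. Ours, on the set's geometries, are the bond orders (Wiberg, IAO basis) and the IAO charges, at B3LYP-D3(BJ)/def2-SVP. The set assigned the saddle point to this reaction with a trained classifier, and it reports no path followed from it at a DFT level.

We take the breaking bond as our opening question about the saddle point. The optimised structure has C5-C4 at 2.08 Å at the transition state, with a C5-C4 bond order of 0.36. On this distance, the forecast of 1.95 Å for C5-C4 came out 0.13 Å too short, which counts as a hit.

Next we ask about the carbon-carbon contact on the other side of the ring. There we find C5-C3 at 2.21 Å, along with a C5-C3 bond order of 0.23. The forecast of 2.00 Å for C5-C3 came out 0.21 Å too short.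

The third edge of the ring is the carbon-nitrogen one, and the saddle point shows C4-N7 at 1.68 Å. Setting the two forming bonds side by side, the bond order of C4-N7 at the transition state, 0.60, is larger than that of C5-C3, 0.23.

How far has each bond come? In shares of the change: C5-C4 has made 60% of its change in bond order at the transition state, C4-N7 has made 51% of its change in bond order, and C5-C3 has made 25% of its change in bond order. Over the whole ring, on average the three forming and breaking bonds stand at 46% of their change in bond order. As to where the saddle point stands between the two sides: the blind forecast that the transition state would be central holds: the transition state is central.

That leaves the energies. For the step as a whole the data set has a reaction energy of -27.3 kcal/mol. For the way back we read a reverse barrier above the product that comes to 87.9 kcal/mol. In the forward direction the calculation gives a 60.5 kcal/mol barrier above the separate reactants. For that height, the blind forecast of 60.0 kcal/mol for the barrier came out 0.5 kcal/mol too low, which counts as a hit.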